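The 2-fluorophenyl member is drawn as `[CH3:3][OH:9].Fc1ccccc1[N:5]=[CH2:2]>>[CH2:3]=[O:9].Fc1ccccc1[NH:5][CH3:2]`, and the cyclobutyl member as `[CH3:3][OH:9].C1CC([N:5]=[CH2:2])C1>>[CH2:3]=[O:9].C1CC([NH:5][CH3:2])C1`. Taken from left to right as drawn, the one reaction is an uncatalysed transfer of two hydrogens from an alcohol to an imine and so is the other.

Both members have the same alcohol, `CO`, on the left-hand side and the same aldehyde, `C=O`, on the right-hand side. Beside the alcohol stands an imine, with the methylene carbon C2 double-bonded to N5: `C=Nc1ccccc1F` in the 2-fluorophenyl member and `C=NC1CCC1` in the cyclobutyl member. Beside the aldehyde stands a secondary amine that carries the two hydrogens taken from the alcohol: `CNc1ccccc1F` in the 2-fluorophenyl member and `CNC1CCC1` in the cyclobutyl member.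

The right-hand side has two bonds that the left-hand side lacks: H3-C2, which makes C2 a methyl carbon, and H9-N5, on the nitrogen. Two bonds are gone: H3-C3 from the carbon of the alcohol and O9-H9 from its hydroxyl group. As drawn, C3-O9 rises to a double bond and C2-N5 drops to a single bond.

The one group that changes is the substituent on N5: 2-fluorophenyl in the 2-fluorophenyl member, cyclobutyl in the cyclobutyl member. On each side it sits directly on N5, an atom whose bonds change, bound through a ring carbon and two bonds from C2. C3 and O9 belong to the other molecule on both sides.

A reaction energy is, for both members, the difference between the separate, relaxed molecules of the two sides, left-hand side subtracted from right-hand side; two reaction energies within 1.0 kcal/mol of each other are too close to call; otherwise the more negative one is named as the lower; what is compared throughout is the electronic reaction energy at B3LYP-D3(BJ)/def2-SVP; the same structures, those optimised in the gas phase, are used in both media. Taken in the gas phase, the reaction energy is -10.9 kcal/mol in the 2-fluorophenyl member's case and -4.6 kcal/mol in the cyclobutyl member's; the two differ by 6.3 kcal/mol, with the 2-fluorophenyl member the lower. The 2-fluorophenyl member has a reaction energy of -10.4 kcal/mol in a conductor-like polarizable continuum model of acetonitrile, the cyclobutyl member one of -3.8 kcal/mol; the 2-fluorophenyl member's reaction energy is the lower of the two, by 6.6 kcal/mol. The difference, the cyclobutyl member's reaction energy less the 2-fluorophenyl member's, is itself a reaction energy: that of a formal exchange, the cyclobutyl member's reaction run forwards and the 2-fluorophenyl member's run backwards. Putting the conductor-like model of acetonitrile in place of the gas phase shifts the 2-fluorophenyl member's reaction energy by +0.5 kcal/mol and the cyclobutyl member's by +0.8 kcal/mol; with its sign, the difference is +6.3 kcal/mol before and +6.6 kcal/mol after the change, 0.3 kcal/mol apart. From 123 reactions of this class 133 pairs were formed and counted: a reaction energy shifts by 0.6 kcal/mol in the median, a difference by 0.5 kcal/mol (sizes only); eight in ten differences change by 1.0 kcal/mol at most; a lower member can be named in the gas phase in 91 pairs: in the conductor-like model of acetonitrile the same member is lower in 89, the other in none, and the call is too close in 2; this pair was itself counted. On a further pair from this class, the difference in the gas phase is kept as the estimate in the conductor-like model of acetonitrile, with 1.0 kcal/mol either way covering eight cases out of ten; in 89 of the 91 ranked pairs the lower member stays the same; for a single reaction energy the median shift is 0.6 kcal/mol, above the difference's 0.5 kcal/mol yet under two times that; agreement between the two settings is counted; the accuracy of the continuum model is a separate matter. The rule, applied to this pair, misses by 0.3 kcal/mol, within the 1.0 kcal/mol allowed; the 2-fluorophenyl member stays the lower member, in the gas phase and in the conductor-like model of acetonitrile.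

How often such an estimate holds was counted on some computed cases of the class; for further cases it may hold less often.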